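The structures of `C/[N:6]=[C:4](C)/[CH:1]=[C:7](/F)[CH3:3]>>C[NH:6]/[C:4](C)=[CH:1]\[C:7](F)=[CH2:3]` place a fluorine on C7, which also carries the methyl carbon C3, and a methyl group on C4, which stands next to N6. N6 bears a methyl group of its own, and H3 sits on C3.

The step drawn here, read from left to right, is a [1,5] sigmatropic shift of hydrogen from a methyl group, cis to the imine carbon and facing the lone pair of nitrogen, to the nitrogen of a 1-azadiene, giving a dienamine.

The H3-N6 bond forms and the H3-C3 bond breaks. C3-C7 rises to a double bond, C7-C1 drops to a single bond, C1-C4 rises to a double bond and C4-N6 drops to a single bond.

From these structures the forecaster reasoned that the shift would run without charge separation. It thought that neither the fluorine on C7 nor the methyl group on C4 would change the electronics dramatically. The forecaster reasoned that the H3-C3 bond would have to stretch strongly at the saddle point. Nitrogen was thought to be a better hydrogen acceptor than carbon, which should ease the shift slightly. The forecaster concluded that the barrier would otherwise be like those of all-carbon and aza analogues.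

On the energy of the step, the forecaster reasoned that turning an imine into an enamine would cost energy. It expected the loss of alkene substitution at C7 to add to that cost. The extended diene conjugation should offset this only in part. The forecaster concluded that the product would lie above the reactant.

For what follows, here the level is ωB97M-V/def2-TZVP//B3LYP-D3(BJ)/def2-SVP in the gas phase, energies are told in electronic energy and a barrier is measured from the reactant at its lowest located minimum, save where something else is named. The calculation gives a 25.8 kcal/mol barrier above the reactant at its lowest located minimum, in electronic energy at ωB97M-V/def2-TZVP//B3LYP-D3(BJ)/def2-SVP in the gas phase. The blind forecast of 36.0 kcal/mol for the barrier in electronic energy above the reactant at its lowest located minimum at ωB97M-V/def2-TZVP//B3LYP-D3(BJ)/def2-SVP in the gas phase proved 10.2 kcal/mol too high.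

The same saddle point can be quoted in other kinds of energy. The first of them shows a 23.1 kcal/mol barrier above the reactant at its lowest located minimum, in electronic energy with zero-point energy at ωB97M-V/def2-TZVP//B3LYP-D3(BJ)/def2-SVP in the gas phase. The next step along the ladder is a 22.4 kcal/mol barrier above the reactant at its lowest located minimum, in enthalpy at ωB97M-V/def2-TZVP//B3LYP-D3(BJ)/def2-SVP in the gas phase. Harmonic vibrations yield a 24.5 kcal/mol barrier above the reactant at its lowest located minimum, in free energy (harmonic, 1 atm) at ωB97M-V/def2-TZVP//B3LYP-D3(BJ)/def2-SVP in the gas phase. The treatment of low modes then gives a 24.1 kcal/mol barrier above the reactant at its lowest located minimum, in free energy (low modes after Grimme, 1 atm) at ωB97M-V/def2-TZVP//B3LYP-D3(BJ)/def2-SVP in the gas phase.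

The standard state of a free energy is the reference pressure or, for dissolved species, the reference concentration at which every species is counted. The alternative reference state shows a 24.5 kcal/mol barrier above the reactant at its lowest located minimum, in free energy (harmonic, 1 M) at ωB97M-V/def2-TZVP//B3LYP-D3(BJ)/def2-SVP in the gas phase and a 24.1 kcal/mol barrier above the reactant at its lowest located minimum, in free energy (low modes after Grimme, 1 M) at ωB97M-V/def2-TZVP//B3LYP-D3(BJ)/def2-SVP in the gas phase.

The count also has a second possible start, and from there comes a 25.8 kcal/mol barrier above the minimum at the reactant end of the path, in electronic energy at ωB97M-V/def2-TZVP//B3LYP-D3(BJ)/def2-SVP in the gas phase.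

What remains is where the step leads. The step ends with a reaction energy of 2.1 kcal/mol between the minima at the two ends of the path, in electronic energy at ωB97M-V/def2-TZVP//B3LYP-D3(BJ)/def2-SVP in the gas phase. A second figure is a reaction energy of 1.8 kcal/mol between the minima at the two ends of the path, in electronic energy at B3LYP-D3(BJ)/def2-SVP in the gas phase. A third is a reaction energy of 1.7 kcal/mol between the reactant and the product, each at its lowest located minimum, in electronic energy at ωB97M-V/def2-TZVP//B3LYP-D3(BJ)/def2-SVP in the gas phase. The blind forecast of 6.0 kcal/mol for the reaction energy in electronic energy between the reactant and the product, each at its lowest located minimum at ωB97M-V/def2-TZVP//B3LYP-D3(BJ)/def2-SVP in the gas phase proved 4.3 kcal/mol too high.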